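`CC[C:7]#[N+:9][CH2-:6].Fc1cc(F)cc([C:8]#[N:5])c1`

Note to self on what "the barrier" of this step means. Look at the reacting ends before any energy. C7 carries an ethyl group and is joined by a triple bond to N9, which bears a formal positive charge. N9 in turn holds C6, a methylene end with a formal negative charge. In the other molecule, C8 is the nitrile carbon and carries a phenyl ring with two fluorines, both meta to C8. N5, the nitrile nitrogen, has no other substituent.

As drawn: `CC[C:7]#[N+:9][CH2-:6].Fc1cc(F)cc([C:8]#[N:5])c1>>CC[C:7]1=[N:9][CH2:6][N:5]=[C:8]1c1cc(F)cc(F)c1`

As drawn, from left to right, this step is a 1,3-dipolar cycloaddition of a nitrile ylide to a nitrile.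

Two new bonds form, C7-C8 and C6-N5. The product `CCC1=NCN=C1c1cc(F)cc(F)c1` has a five-membered ring, with the ethyl group and the aryl ring as its substituents.

How high is the barrier of this step? Which kind of energy is behind that number, and where does the count start?

Convention for these notes: what follows is electronic energy at ωB97M-V/def2-TZVP on geometries from B3LYP-D3(BJ)/def2-SVP in the gas phase wherever nothing else is named, with each barrier counted from the separated molecules.

The saddle point of this step sits at a 5.9 kcal/mol barrier in electronic energy above the separated molecules at ωB97M-V/def2-TZVP//B3LYP-D3(BJ)/def2-SVP in the gas phase.

Now go through the kinds of energy one at a time. The next entry is a 6.8 kcal/mol barrier in electronic energy with zero-point energy above the separated molecules at ωB97M-V/def2-TZVP//B3LYP-D3(BJ)/def2-SVP in the gas phase.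

Enthalpy is the next stop, with a 6.5 kcal/mol barrier in enthalpy above the separated molecules at ωB97M-V/def2-TZVP//B3LYP-D3(BJ)/def2-SVP in the gas phase.

Free energy comes after that, and the calculation has an 18.0 kcal/mol barrier in free energy (harmonic, 1 atm) above the separated molecules at ωB97M-V/def2-TZVP//B3LYP-D3(BJ)/def2-SVP in the gas phase.

Treating the low modes separately gives a 19.6 kcal/mol barrier in free energy (low modes after Grimme, 1 atm) above the separated molecules at ωB97M-V/def2-TZVP//B3LYP-D3(BJ)/def2-SVP in the gas phase.

The standard state of a free energy for dissolved species is the reference concentration assigned to each species when that free energy is quoted.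

On that molar reference, the harmonic treatment comes to a 16.1 kcal/mol barrier in free energy (harmonic, 1 M) above the separated molecules at ωB97M-V/def2-TZVP//B3LYP-D3(BJ)/def2-SVP in the gas phase.

The low-mode treatment on the same reference comes to a 17.7 kcal/mol barrier in free energy (low modes after Grimme, 1 M) above the separated molecules at ωB97M-V/def2-TZVP//B3LYP-D3(BJ)/def2-SVP in the gas phase.

Up to here every count has started from the separated molecules. The two partners also form a complex at the reactant end of the path, and that minimum is a second zero.

Counted from there, the step has an 11.7 kcal/mol barrier in electronic energy above the complex of the two partners at ωB97M-V/def2-TZVP//B3LYP-D3(BJ)/def2-SVP in the gas phase.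

For the free energy on the molar reference, this zero gives a 13.7 kcal/mol barrier in free energy (harmonic, 1 M) above the complex of the two partners at ωB97M-V/def2-TZVP//B3LYP-D3(BJ)/def2-SVP in the gas phase.

How far apart do the two zeros lie? Counted from the complex of the two partners the barrier in electronic energy at B3LYP-D3(BJ)/def2-SVP in the gas phase is 7.8 kcal/mol higher than counted from the separated molecules.

Keep basis-set superposition in mind: with a double-zeta basis, partners that sit close use each other's basis functions, so the complex and the saddle point both come out a few kcal/mol too low relative to the separated molecules.

Where does the step lead?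

The path ends with a reaction energy of -56.3 kcal/mol in electronic energy between the minima at the two ends of the path at B3LYP-D3(BJ)/def2-SVP in the gas phase.

The step carries a reaction energy of -61.4 kcal/mol in electronic energy between the minima at the two ends of the path at ωB97M-V/def2-TZVP//B3LYP-D3(BJ)/def2-SVP in the gas phase.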